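Here is your step, drawn with labels on the reacting atoms: `CC(C)/[CH:6]=[CH:2]/[CH2:9][S:1][C:4]#[N:3]>>CC(C)[C@@H:6]([CH:2]=[CH2:9])[N:3]=[C:4]=[S:1]`. What sits on those atoms? On the left, C9 is a methylene end that carries S1, and S1 carries C4, the carbon of the cyano group, with N3 at the far end of that group. C9 is joined to C2, and C2 is double-bonded to C6, which carries the isopropyl group. On the right, C6 carries N3 and the isopropyl group, and C2 and C9 form a vinyl end on C6.

Which bonds have to change? N3-C6 forms and S1-C9 breaks. C9-C2 rises to a double bond and C2-C6 drops to a single bond. C4-S1 rises to a double bond, while N3-C4 drops to a double bond. As drawn, from left to right, this step is a [3,3]-sigmatropic rearrangement of an allylic cyanate or thiocyanate to an isocyanate or isothiocyanate. At the saddle point the reacting atoms form a ring of six atoms.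

That saddle point and the minima on both sides were optimised at B3LYP-D3(BJ)/def2-SVP, and every other level you meet today is a single point on those geometries. So what are your questions? How high is the barrier at each level, what does the reaction energy come to, and how far does each barrier lie from the one at the geometry's own level?

You need one convention for the energies: unless something else is named, barriers are counted from the reactant at its lowest located minimum and given in electronic energy, in the gas phase, at B3LYP-D3(BJ)/def2-SVP. Start at the geometry's own level, where the calculation has a 17.0 kcal/mol barrier at B3LYP-D3(BJ)/def2-SVP in the gas phase, in electronic energy, above the reactant at its lowest located minimum. Now the single points, and you begin with a 19.1 kcal/mol barrier at B3LYP/def2-SVP//B3LYP-D3(BJ)/def2-SVP in the gas phase, in electronic energy, above the reactant at its lowest located minimum. Keep that basis set and change the functional, and you have a 20.3 kcal/mol barrier at PBE0-D3(BJ)/def2-SVP//B3LYP-D3(BJ)/def2-SVP in the gas phase, in electronic energy, above the reactant at its lowest located minimum. Change both names, and there stands a 24.2 kcal/mol barrier at ωB97X-D/6-311+G(d,p)//B3LYP-D3(BJ)/def2-SVP in the gas phase, in electronic energy, above the reactant at its lowest located minimum. Keep that functional and change the basis set, and you meet a 25.7 kcal/mol barrier at ωB97X-D/def2-TZVP//B3LYP-D3(BJ)/def2-SVP in the gas phase, in electronic energy, above the reactant at its lowest located minimum. Keep that basis set and change the functional once more, and you arrive at a 25.4 kcal/mol barrier at ωB97M-V/def2-TZVP//B3LYP-D3(BJ)/def2-SVP in the gas phase, in electronic energy, above the reactant at its lowest located minimum.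

What about the two ends of the step? Take the levels in the same order, and you start from a reaction energy of -11.6 kcal/mol at B3LYP-D3(BJ)/def2-SVP in the gas phase, in electronic energy, between the reactant and the product, each at its lowest located minimum. Next you write down a reaction energy of -10.7 kcal/mol at B3LYP/def2-SVP//B3LYP-D3(BJ)/def2-SVP in the gas phase, in electronic energy, between the reactant and the product, each at its lowest located minimum. After it comes a reaction energy of -12.7 kcal/mol at PBE0-D3(BJ)/def2-SVP//B3LYP-D3(BJ)/def2-SVP in the gas phase, in electronic energy, between the reactant and the product, each at its lowest located minimum. The following entry is a reaction energy of -7.7 kcal/mol at ωB97X-D/6-311+G(d,p)//B3LYP-D3(BJ)/def2-SVP in the gas phase, in electronic energy, between the reactant and the product, each at its lowest located minimum. Then you have a reaction energy of -6.5 kcal/mol at ωB97X-D/def2-TZVP//B3LYP-D3(BJ)/def2-SVP in the gas phase, in electronic energy, between the reactant and the product, each at its lowest located minimum. The series closes with a reaction energy of -4.3 kcal/mol at ωB97M-V/def2-TZVP//B3LYP-D3(BJ)/def2-SVP in the gas phase, in electronic energy, between the reactant and the product, each at its lowest located minimum.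

Now back to the barriers: how far does each one lie from the geometry's own level? Take the single points in the order you used before. With B3LYP-D3(BJ)/def2-SVP as the reference, B3LYP/def2-SVP//B3LYP-D3(BJ)/def2-SVP gives a barrier, counted from the reactant at its lowest located minimum, that is 2.1 kcal/mol higher, in electronic energy in the gas phase. For the next level, with B3LYP-D3(BJ)/def2-SVP as the reference, PBE0-D3(BJ)/def2-SVP//B3LYP-D3(BJ)/def2-SVP gives a barrier, counted from the reactant at its lowest located minimum, that is 3.3 kcal/mol higher, in electronic energy in the gas phase. Moving to the third single point, with B3LYP-D3(BJ)/def2-SVP as the reference, ωB97X-D/6-311+G(d,p)//B3LYP-D3(BJ)/def2-SVP gives a barrier, counted from the reactant at its lowest located minimum, that is 7.2 kcal/mol higher, in electronic energy in the gas phase. At the fourth, with B3LYP-D3(BJ)/def2-SVP as the reference, ωB97X-D/def2-TZVP//B3LYP-D3(BJ)/def2-SVP gives a barrier, counted from the reactant at its lowest located minimum, that is 8.7 kcal/mol higher, in electronic energy in the gas phase. And for the fifth, with B3LYP-D3(BJ)/def2-SVP as the reference, ωB97M-V/def2-TZVP//B3LYP-D3(BJ)/def2-SVP gives a barrier, counted from the reactant at its lowest located minimum, that is 8.4 kcal/mol higher, in electronic energy in the gas phase.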